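Bonds to track in `CN(C)C(=O)[C:10]1=[CH:5][C@H:6]2[CH2:8][CH2:3][C@@H:9]1[C:4](C#N)=[C:2]2C#N>>CN(C)C(=O)[c:10]1[cH:5][cH:6][c:2](C#N)[c:4](C#N)[cH:9]1.[CH2:8]=[CH2:3]`: C6-C8 and C9-C3 break, and no pair of atoms gets a new bond. As drawn, from left to right, this step is a retro-Diels-Alder loss of an alkene from a bicyclooctadiene to an arene.

Reactant first. Its two bridgehead carbons are C6 and C9, each bearing one hydrogen, and three bridges of two carbons join them. One bridge is C5 and C10, with the double bond C5-C10. Another is C2 and C4, with the double bond C4-C2. The third is the saturated pair C8 and C3. C6 is bonded to C5, C2 and C8; C9 is bonded to C10, C4 and C3. C10 carries the dimethylamide group through its carbonyl carbon, and C5 carries a hydrogen. C2 and C4 each carry a cyano group. C8 and C3 are methylene ends with two hydrogens apiece.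

Now the product side, which has two molecules. C8 and C3 come off as ethene, and C3-C8 rises to a double bond. The other product is a benzene ring of six carbons, running C10, C5, C6, C2, C4, C9. C6-C5, C6-C2, C10-C9 and C9-C4, drawn single in the reactant, gain double-bond character. C5-C10 and C4-C2, drawn double in the reactant, are ring bonds of the arene as drawn. On that ring, the dimethylamide group on C10 is para to the cyano group on C2, and the second cyano group is on the neighbouring C4. C5, C6 and C9 are the ring carbons bearing hydrogen.

Reaction energies are differences between the separate, relaxed molecules of the two sides; the geometries come from B3LYP-D3(BJ)/def2-SVP and stay the same at both levels; all energies are electronic energies in the gas phase. This step's reaction energy reads 6.5 kcal/mol at B3LYP-D3(BJ)/def2-SVP and 8.6 kcal/mol at ωB97M-V/def2-TZVP, a shift of +2.1 kcal/mol. For this class (149 counted steps), the shift has its median at +3.6 kcal/mol; +2.4 kcal/mol to +5.3 kcal/mol holds eight of ten; this step, one of those counted, lies under that span. As to a further step of the class, add 3.6 kcal/mol to the value at B3LYP-D3(BJ)/def2-SVP, and the result estimates its reaction energy at ωB97M-V/def2-TZVP, usually to within 1.7 kcal/mol, as far as that span reaches from the median; the margin tells how well the one level can stand in for the other in this class, not how accurate either is. On this step: 6.5 kcal/mol plus 3.6 kcal/mol gives 10.1 kcal/mol; at ωB97M-V/def2-TZVP the calculation gives 8.6 kcal/mol, a gap of 1.5 kcal/mol, inside the margin; since the margin is the span's longer side, a step beyond the end nearer the median can still lie inside it.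

How often such an estimate holds was counted on some computed cases of the class; for further cases it may hold less often.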